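Notes on one step, for later use. The forecaster's first thought on seeing the structures was that the bare two-carbon bridge should be the part to go. The step as drawn: `COC(=O)[C:6]1=[C:9](c2ccccn2)[C@H:5]2O[C@@H:7]1[CH:3]=[CH:8]2>>COC(=O)[c:6]1[c:9](-c2ccccn2)[cH:5]o[cH:7]1.[CH:8]#[CH:3]`. The step drawn here, read from left to right, is a retro-Diels-Alder loss of an alkyne from a 7-oxanorbornadiene to a furan.

Reading the left side atom by atom helps. C5 and C7 are the two bridgeheads, each with one hydrogen, and the oxygen links them directly. One carbon bridge runs C5, C9, C6, C7 and holds a double bond between C9 and C6. The pyridyl ring sits on C9, attached through the ring carbon next to its nitrogen, and the ester group sits on C6. The other carbon bridge runs C5, C8, C3, C7 and holds a double bond between C8 and C3, with nothing on it but hydrogens. On the right, C5, the oxygen, C7, C6 and C9 make a ring of five atoms, and C3 and C8 leave as the alkyne. The ester group and the pyridyl ring stay on C6 and C9 on both sides of the arrow. Two bonds break: C5-C8 and C7-C3.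

The forecaster reasoned that the ester group and the pyridyl ring would conjugate with the new ring and stabilise the product. It reasoned that neither group would take direct part in the breaking bonds, so that they should ease the barrier only modestly. The forecaster expected a real gain from forming the furan, though a weaker one than from forming a benzene ring. The forecaster judged a bare alkyne to be a costly piece to send off. The forecaster concluded that the step should be only mildly favourable in electronic energy. A step like that should have a central transition state, roughly midway along the path. It pictured both breaking bonds stretched well beyond a normal single bond and still short of severed. The forecaster guessed a figure for the barrier and a figure for each of the two bonds.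

Now the computed saddle point. It has a single imaginary frequency of 565i cm-1. Which atoms carry that motion? C5-C8 makes up 51% of the stretching of the two breaking bonds in the imaginary mode, and C7-C3 makes up 49% of the stretching of the two breaking bonds in the imaginary mode.

How long are the two bonds along the way? On the C5 side, the path opens with a C5-C8 distance of 1.54 Å at the reactant end of the path and reaches a C5-C8 distance of 2.14 Å at the transition state. The forecast of 2.22 Å for C5-C8 came out 0.08 Å too long, which counts as a hit. On the C7 side, the path opens with a C7-C3 distance of 1.55 Å at the reactant end of the path and reaches a C7-C3 distance of 2.16 Å at the transition state. The forecast of 2.18 Å for C7-C3 came out 0.02 Å too long, which counts as a hit.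

Next question: how far have the bonds come in electronic terms? By bond order is meant the Wiberg bond order in the IAO basis, by charge the IAO charge, at B3LYP-D3(BJ)/def2-SVP. The two breaking bonds come with a bond order of 0.38 for C5-C8 at the transition state and a bond order of 0.38 for C7-C3. On average the two breaking bonds stand at 61% of their change in bond order. The blind forecast that the transition state would be central does not hold: this is a late transition state. C5-C8 and C7-C3 are about equally far along at the transition state. Along the path C5-C8 and C7-C3 change together, and along the path the bonds change in one stage.

The rest of the framework is worth writing down as well. Around the ring that stays, the calculation has a bond order of 1.28 for C5-C9 at the transition state, a bond order of 1.27 for C6-C7 and a bond order of 1.40 for C9-C6. The departing pair has a bond order of 2.50 for C3-C8.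

Charges next, each atom beside its own starting value. In the departing pair, the path shows -0.16 e on C3 at the reactant end of the path, then -0.22 e on C3 at the transition state. Its partner shows -0.15 e on C8 at the reactant end of the path, then -0.20 e on C8 at the transition state. At the bridgeheads, the path shows 0.08 e on C5 at the reactant end of the path, then 0.07 e on C5 at the transition state. The other bridgehead shows 0.08 e on C7 at the reactant end of the path, then 0.07 e on C7 at the transition state.

Energies come at the end of these notes. The level is ωB97M-V/def2-TZVP//B3LYP-D3(BJ)/def2-SVP in the gas phase and the energies are given in electronic energy, unless something else is named; a barrier is counted from the reactant at its lowest located minimum. For the two sides of the arrow, the calculation has a reaction energy of 19.8 kcal/mol in electronic energy between the separate, relaxed molecules of the two sides at ωB97M-V/def2-TZVP//B3LYP-D3(BJ)/def2-SVP in the gas phase. At this level the step is uphill in electronic energy, so the blind forecast that it would be mildly favourable does not hold.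

Then the medium, with two continuum checks. Going from the gas phase to the SMD (solvation model based on density) continuum model of toluene at B3LYP-D3(BJ)/def2-SVP, in electronic energy, raises the barrier, counted from the reactant at its lowest located minimum, by 1.5 kcal/mol. Going from the gas phase to the SMD (solvation model based on density) continuum model of acetonitrile at B3LYP-D3(BJ)/def2-SVP, in electronic energy, raises the barrier, counted from the reactant at its lowest located minimum, by 1.2 kcal/mol.

Now the climb itself, functional by functional. Keeping the structures of the saddle point and of the minima on both sides as B3LYP-D3(BJ)/def2-SVP gave them, the barrier in electronic energy above the reactant at its lowest located minimum in the gas phase is 38.5 kcal/mol at B3LYP-D3(BJ)/def2-SVP, 37.0 kcal/mol at B3LYP-D3(BJ)/def2-TZVP, 42.9 kcal/mol at PBE0-D3(BJ)/def2-TZVP, 43.5 kcal/mol at ωB97X-D/def2-TZVP and 42.5 kcal/mol at ωB97M-V/def2-TZVP. The blind forecast of 33.0 kcal/mol for the barrier in electronic energy above the reactant at its lowest located minimum at ωB97M-V/def2-TZVP//B3LYP-D3(BJ)/def2-SVP in the gas phase came out 9.5 kcal/mol too low.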